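`CC(C)CCC[S@H+:7][SiH2-:2]`

Same in both reactions: a sulfur atom, S7, carrying one hydrogen, H7, and bonded to a silicon atom, Si2, that has two hydrogens of its own. On its other side S7 carries a two-carbon chain. As drawn, S7 holds the positive formal charge and Si2 the negative one.

The isobutyl member is drawn as `CC(C)CCC[S@H+:7][SiH2-:2]>>CC(C)CCC[S:7][SiH3:2]`, and the 3-methoxyphenyl member as `COc1cccc(CC[S@@H+:7][SiH2-:2])c1>>COc1cccc(CC[S:7][SiH3:2])c1`.

Reading the drawings: H7 moves from S7 to Si2. Si2-H7 forms, S7-H7 breaks, and both formal charges are gone in the product.

The one change is the group at the end of the two-carbon chain: isobutyl in one member, 3-methoxyphenyl in the other. It sits on neither S7 nor Si2, and on no atom next to either of them. Two methylene carbons stand between the group and S7.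

Open questions for a swap out at the end of a chain. What happens to the barrier? What does each transition state look like, bond by bond? Where does each step end?

Barrier comes first, and the energies need their ground rules: here the level is ωB97M-V/def2-TZVP//B3LYP-D3(BJ)/def2-SVP in the gas phase, energies are told in electronic energy and a barrier is measured from the reactant at its lowest located minimum, save where something else is named. In the calculation, from the 3-methoxyphenyl member to the isobutyl member the barrier in electronic energy above the reactant at its lowest located minimum at ωB97M-V/def2-TZVP//B3LYP-D3(BJ)/def2-SVP in the gas phase goes down by 1.1 kcal/mol, from 20.7 kcal/mol to 19.6 kcal/mol.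

Now the two transition states. For anything about bond progress, bond orders are Wiberg bond orders in the IAO basis, at B3LYP-D3(BJ)/def2-SVP. Going out along the chain from the varied group, S7 is the first reacting atom reached, and Si2 stands one atom beyond it. The bond to ask about next is S7-H7, with Si2-H7 as its partner in the hydrogen transfer.

How does S7-H7 stand against Si2-H7 in the 3-methoxyphenyl member? S7-H7 and Si2-H7 are about equally far along at the transition state of the 3-methoxyphenyl member.

And the same pair of bonds in the isobutyl member? Si2-H7 and S7-H7 are about equally far along at the transition state of the isobutyl member.

Next, both members side by side, for bond progress and for how evenly the two bonds change: the two members are about the same in the mean share of their change in bond order that the two forming and breaking bonds have made, the share of its change in bond order that Si2-H7 has made, the share of its change in bond order that S7-H7 has made and the synchronicity, all at the transition state.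

Then the end of the step. The former H7 now sits on Si2, and the products are the neutral `CC(C)CCCS[SiH3]` and `COc1cccc(CCS[SiH3])c1`. How do the two reaction energies compare? The reaction energy in electronic energy between the reactant and the product, each at its lowest located minimum at ωB97M-V/def2-TZVP//B3LYP-D3(BJ)/def2-SVP in the gas phase for the 3-methoxyphenyl member, -44.8 kcal/mol, and that for the isobutyl member, -44.3 kcal/mol, are about the same.

One last look at the barriers, this time from the level used for the geometries, to read next to the gap noted above. The barrier in electronic energy above the reactant at its lowest located minimum at B3LYP-D3(BJ)/def2-SVP in the gas phase for the 3-methoxyphenyl member, 16.1 kcal/mol, and that for the isobutyl member, 15.8 kcal/mol, are about the same.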